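Study notes, starting at the reacting atoms of this step: `C[C:5](C)=[S+:7][O-:9].c1cncc(C[C:6]#[CH:1])c1>>C[C:5]1(C)[S:7][O:9][C:6](Cc2cccnc2)=[CH:1]1`

C5 carries two methyl groups. C6 carries a methylene group that links it to a pyridine ring, and C1 is the terminal alkyne carbon with its single hydrogen.

The step drawn here, read from left to right, is a 1,3-dipolar cycloaddition of a sulfine (a thiocarbonyl oxide) to an alkyne.

On the left side stand two molecules. The sulfine is `C[C:5](C)=[S+:7][O-:9]`: its formal positive charge stands on S7, its formal negative charge on O9, and C5-S7 is drawn as a double bond. The alkyne is `[CH:1]#[C:6]Cc1cccnc1`, with C1-C6 drawn as a triple bond. On the right side stands one molecule, `C[C:5]1(C)[CH:1]=[C:6](Cc2cccnc2)[O:9][S:7]1`, which has no formal charges. Its new five-membered ring is made of C5, S7, O9, C6 and C1.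

Two bonds form. C5-C1 is a new bond between the sulfine carbon and the terminal alkyne carbon. O9-C6 is a new bond between the sulfine oxygen and the alkyne carbon that bears the methylene group. No drawn bond is lost outright. C5-S7 drops to a single bond, which leaves C5 with four single bonds on the product side. C1-C6 drops from a triple to a double bond and is the ring's only double bond.

In this class two molecules become one; the geometries, the harmonic frequencies and the energies all come from one level, B3LYP-D3(BJ)/def2-SVP in the gas phase; each reaction energy is the difference between the separate, relaxed molecules of the two sides: what the product side has, less what the reactant side has. This step's reaction energy: -61.5 kcal/mol in electronic energy, -57.1 kcal/mol with zero-point energy; the correction is +4.4 kcal/mol. Every vibration keeps some energy even at absolute zero, its zero-point energy; where two molecules join, part of their translation and rotation turns into new vibrations, which add to the product side's zero-point energy. Across all classes, over 22,029 computed steps in which two molecules become one (none larger than 28 non-hydrogen atoms), +4.5 kcal/mol is the median correction, and from +3.4 kcal/mol to +5.6 kcal/mol lie four in five; for a step whose class is not counted, that gives: electronic reaction energy plus 4.5 kcal/mol, margin 1.1 kcal/mol. That count is mostly of cycloadditions, though, and a whole class of any kind can lie outside its margin. The 679 steps counted for this class have their median correction at +4.3 kcal/mol, and four in five of the corrections lie between +3.8 kcal/mol and +4.8 kcal/mol; this step's own correction lies inside that range. On a further step of the class the estimate of the reaction energy with zero-point energy is its electronic reaction energy plus 4.3 kcal/mol, give or take 0.5 kcal/mol, that range's farthest reach from its median; the two margins come from how far the corrections scatter; the error of the level itself is in neither. The coarser rule, worked on this step, gives -57.0 kcal/mol where the calculation has -57.1 kcal/mol: 0.1 kcal/mol apart, inside the coarser rule's margin of 1.1 kcal/mol. The class's rule yields -61.5 kcal/mol plus 4.3 kcal/mol, that is -57.2 kcal/mol, and leaves 0.1 kcal/mol to the computed -57.1 kcal/mol: inside the class's margin of 0.5 kcal/mol; the two estimates are equally close. A basis as small as def2-SVP describes oxidised sulfur poorly. This step's electronic reaction energy is better taken from ωB97M-V/def2-TZVP, which on the same geometries gives -49.9 kcal/mol.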